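At the reactant end of the path there are two separate molecules and no bond between them. The step as drawn is `COC(=O)C[N+:1](=[CH2:9])[O-:5].COB(OC)[C:4]#[CH:2]>>COB(OC)[C:4]1=[CH:2][O:5][N:1](CC(=O)OC)[CH2:9]1`.

One molecule has a central nitrogen, N1, with a formal positive charge. N1 carries a double bond to the methylene carbon C9, a single bond to O5, which has a formal negative charge, and a single bond to a methylene group that leads on to the methyl ester group. In the other molecule, C4 and C2 are joined by a triple bond. C2 has one hydrogen, and C4 carries a boron atom with two methoxy groups.

Read across the arrow, two bonds form: C9-C4 joins the methylene carbon to the boron-bearing carbon, and O5-C2 joins the oxygen to the carbon with the hydrogen. C9-N1 drops to a single bond, and C4-C2 drops to a double bond. The product has a five-membered ring, which runs through C4, C2, O5, N1 and C9 and back to C4. The boron group stays on C4, and the side chain with the ester group stays on N1.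

As drawn, from left to right, this step is a 1,3-dipolar cycloaddition of a nitrone to an alkyne.

Three matters remain open: where the transition state lies, how high it stands, and how the two new bonds share the change.

Two conventions come in here. What follows is electronic energy at B3LYP-D3(BJ)/def2-SVP in the gas phase, with each barrier counted from the complex of the two partners, wherever nothing else is named. By bond order is meant the Wiberg bond order in the IAO basis, by charge the IAO charge.

The atoms to watch are C9 and C4, and O5 and C2: at 26% of the stretch of the path in which the bonds change, the electronic energy at B3LYP-D3(BJ)/def2-SVP in the gas phase is 9.4 kcal/mol above the complex of the two partners, with C9-C4 at 2.44 Å (bond order 0.16), O5-C2 at 2.17 Å (0.21).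

Where does the transition state lie? The transition state comes at 42% of the stretch of the path in which the bonds change.

How high is that saddle point? In the calculation the climb to it is an 11.4 kcal/mol barrier at B3LYP-D3(BJ)/def2-SVP in the gas phase, in electronic energy, above the complex of the two partners, next to a 14.0 kcal/mol barrier at ωB97M-V/def2-TZVP//B3LYP-D3(BJ)/def2-SVP in the gas phase, in electronic energy, above the complex of the two partners.

How far have the two forming bonds come at that saddle point? The two forming bonds have made 31% of their change in bond order at the transition state, on average: by that measure (under 40% early, over 60% late) it is early; where it lies on the way, in per cent of the stretch, is another measure.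

Which of C9-C4 and O5-C2 has come further there? At the transition state, O5-C2 and C9-C4 are about equally far along.

Do C9-C4 and O5-C2 change together along the path, or one after the other? Along the path C9-C4 and O5-C2 change together.

Beyond the saddle point, the same four atoms C9, C4, O5 and C2 are the ones to look at: at 74% of the stretch of the path in which the bonds change, the electronic energy at B3LYP-D3(BJ)/def2-SVP in the gas phase is 5.9 kcal/mol below the complex of the two partners, with C9-C4 at 1.88 Å (bond order 0.74), O5-C2 at 1.66 Å (0.79).

At 74% of that stretch the path is not yet at its end: the energy there lies 37.5 kcal/mol above the minimum at the product end of the path. The calculation gives a reaction energy of -43.4 kcal/mol at B3LYP-D3(BJ)/def2-SVP in the gas phase, in electronic energy, between the minima at the two ends of the path.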